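Bonds to make in `O=[C:2]=[C:3](Cl)Cl.[CH:9]#[CH:7]>>O=[C:2]1[C:3](Cl)(Cl)[CH:7]=[CH:9]1`: C3-C7 and C2-C9. Bonds to take down in order: C3-C2 and C9-C7, and neither of those is cut. As drawn, from left to right, this step is a [2+2] cycloaddition of a ketene with an alkyne to a cyclobutenone.

Start with the left molecule, dichloroketene. Its backbone runs oxygen, C2, C3: the oxygen is double-bonded to C2, C2 is double-bonded to C3, and C3 carries two chlorine atoms. C2 bears nothing beyond the oxygen and C3. This molecule has no hydrogen anywhere.

The other molecule is acetylene: C7 and C9 joined by a triple bond, each carrying one hydrogen and nothing else. Its two ends are alike as drawn, so the labels only tell them apart by where they end up: C7 goes to C3, and C9 goes to C2.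

Now the changes, one at a time. The new bond C3-C7 forms. The new bond C2-C9 forms. C3-C2 drops to a single bond. C9-C7 goes from triple to double. Nothing else changes as drawn: the carbon-oxygen double bond stays, both chlorines stay on C3, and the two hydrogens stay on C7 and C9.

Valence check, atom by atom, for the product side. C2 has its double bond to oxygen, a single bond to C3 and a single bond to C9. C3 has two chlorines, a single bond to C2 and a single bond to C7. C7 has its hydrogen, a single bond to C3 and a double bond to C9. C9 has its hydrogen, a single bond to C2 and a double bond to C7. Neither side has a formal charge.

The product is a four-membered carbon ring with a ketone group on it. Walking round it gives C2, C3, C7, C9 and back to C2. So the carbon bearing the two chlorines, C3, sits right next to the carbonyl carbon, C2, and the ring's carbon-carbon double bond is C7-C9, with one hydrogen on each of its carbons. Note for later: the ketene end brings the oxygen and the chlorines, and the alkyne end brings only hydrogens.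

At B3LYP-D3(BJ)/def2-SVP in the gas phase: electronic energies, counted from the complex of the two partners; a bond's progress is the share made of its change in Wiberg bond order between the path's two ends. The step has a barrier of 19.3 kcal/mol and a reaction energy of -53.2 kcal/mol. The saddle point in numbers: C3-C7 2.84 Å (bond order 0.14) and C2-C9 1.76 Å (bond order 0.52). On the mean the two forming bonds have come 33% of their way at the saddle point; the 39 steps of its class computed alike show a median of 42%, eight of ten between 29% and 46%: this step lies inside that span. Halved at the median of their reaction energies, -40.0 kcal/mol, these steps show a median of 36% at the saddle points of the more downhill half and of 45% in the other half: in this class the bonds have come less far at the saddle points of the more downhill steps; this step is of the more downhill half. From class to class: of the 154 classes computed alike, the third whose median reaction energies are the most downhill (-108.0 kcal/mol to -35.0 kcal/mol) has its classes' saddle points at a median of 26%, the middle third 39%, the third at the uphill end (-10.0 kcal/mol to +38.3 kcal/mol) 51%; this step's class, at -40.0 kcal/mol, is of the first third; for related steps textbooks know this direction, the more downhill the earlier the saddle point, as the Hammond postulate. Of every 100 steps of this step's class 0 have the bond in C3-C7's place further along at the saddle point, 97 the one in C2-C9's place, and in 3 the two are level or no call can be made; in this step C2-C9 is the further along. Eight of ten or more of the steps of this step's class keep within 13 points of its median; allow for as much on a next step of the class; less far the more downhill that next step is.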